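The pentafluorophenyl member: `Fc1c(F)c(F)c([N+:10](=[CH2:9])[CH-:3]/[CH:5]=[CH:7]\[CH3:4])c(F)c1F>>Fc1c(F)c(F)c([N:10]([CH3:9])/[CH:3]=[CH:5]\[CH:7]=[CH2:4])c(F)c1F`

The 3-pyridyl member: `c1cncc([N+:10](=[CH2:9])[CH-:3]/[CH:5]=[CH:7]\[CH3:4])c1>>c1cncc([N:10]([CH3:9])/[CH:3]=[CH:5]\[CH:7]=[CH2:4])c1`

Read from left to right, both reactions drawn here are of one class: each is a [1,6] shift of hydrogen from a methyl group, cis to the dipole on the far carbon of the vinyl group, to the methylene end of a vinyl azomethine ylide, giving an N-methyl-1-aminodiene.

Same in both: the reacting chain and its labels. N10 carries a formal plus charge and is double-bonded to the methylene carbon C9. Its neighbour C3 carries the formal minus charge. From C3 the chain runs to C5, across the cis double bond C7-C5, and on to the methyl carbon C4, which holds H4.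

One bond forms and one breaks, the same pair in both members: H4-C9 forms and H4-C4 breaks. Along the chain, C4-C7 rises to a double bond, C7-C5 drops to a single bond, C5-C3 rises to a double bond, and N10-C9 drops to a single bond.

What differs is the group on N10. In the pentafluorophenyl member it is a benzene ring with fluorine on each of the five remaining ring carbons. In the 3-pyridyl member it is a pyridine ring, with one carbon between the ring nitrogen and the carbon bonded to N10. Each ring is joined to N10 by a single bond through a ring carbon. N10 is at neither end of the bond that forms or the bond that breaks; it stands next to C9, the atom that takes on H4, and next to C3.

Each product is a neutral amine: N10 holds a methyl group made of C9 and the former H4, the ring, and C3, which begins the diene C3, C5, C7, C4 with its methylene end at C4.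

At 1.0 kcal/mol or less a gap counts as too close to call; no structure is optimised anew in the solvent model: the geometries are the gas-phase ones; both members' barriers are counted from the reactant at its lowest located minimum; every barrier below is an electronic energy at B3LYP-D3(BJ)/def2-SVP.

In the gas phase the barrier is 3.8 kcal/mol for the pentafluorophenyl member and 5.2 kcal/mol for the 3-pyridyl member, a gap of 1.4 kcal/mol with the pentafluorophenyl member as the lower.

The barriers in a conductor-like polarizable continuum model of acetonitrile are 4.3 kcal/mol for the pentafluorophenyl member and 5.3 kcal/mol for the 3-pyridyl member; at 1.0 kcal/mol apart the two are too close to call.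

Going from the gas phase to the conductor-like model of acetonitrile, the barrier of the pentafluorophenyl member moves by +0.5 kcal/mol, that of the 3-pyridyl member by +0.1 kcal/mol; the 3-pyridyl member's barrier less the pentafluorophenyl member's makes a gap of +1.4 kcal/mol before the change and of +1.0 kcal/mol after, a move of 0.4 kcal/mol.

For the 41 pairs counted in this class, which 49 reactions make up, a gap moves by 0.3 kcal/mol in the median where a barrier moves by 0.4 kcal/mol (sizes alone), and by 0.5 kcal/mol or less in eight pairs of ten; among the 23 pairs with a called gap in the gas phase the order is the same in the conductor-like model of acetonitrile for 22, the other way round for none and too close to call for 1; the count takes in this pair too.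

If a further pair of this class is in question, the estimate of the gap in the conductor-like model of acetonitrile is the gap in the gas phase, to within 0.5 kcal/mol in eight cases of ten; the barriers themselves move somewhat further: 0.4 kcal/mol in the median against 0.3 kcal/mol, less than twice as far; these numbers leave aside how near the continuum model comes to the truth.

The gap of this pair moves by 0.4 kcal/mol, which lies within the 0.5 kcal/mol that covers eight cases of ten; the pair's order, called in the gas phase, comes too close to call in the conductor-like model of acetonitrile.

How often such an estimate holds was counted on some computed cases of the class; for further cases it may hold less often.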